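At the reactant end of the path there are two partners, and I start by reading what is drawn. One is `N#C[C:4]#[C:5][CH2:7][B:3]1OCCO1`. Its chain runs from the cyano group to C4, across the triple bond to C5, on to the methylene carbon C7, and from C7 to B3. The boron B3 sits in a five-membered ring with two oxygens and a two-carbon bridge, and C7 is its third neighbour. The other partner is `[O:1]=[CH:2]CF`, a small aldehyde with fluorine on the carbon next to C2, and with C2 doubly bonded to O1. With the labels in place, the step reads `N#C[C:4]#[C:5][CH2:7][B:3]1OCCO1.FC[CH:2]=[O:1]>>N#C[C:4](=[C:5]=[CH2:7])[C@H:2](CF)[O:1][B:3]1OCCO1`.

The step drawn here, read from left to right, is a propargylboration of an aldehyde, in which the far end of the triple bond takes the carbonyl carbon over a ring of six.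

Reading the two sides against each other tells me what has to happen to the atoms. C4-C2 forms, B3-O1 forms, and C7-B3 breaks. O1-C2 drops to a single bond. C5-C7 rises to a double bond. On the right, C5 carries double bonds to both C4 and C7, the cyano group stays on C4, and O1 now bridges C2 and the boron ring. All of that is bookkeeping from the drawing, which says nothing on timing or cost.

Two ground rules for the numbers that come next. Unless something else is named, an energy here is an electronic energy at B3LYP-D3(BJ)/def2-SVP in the gas phase and a barrier is counted from the complex of the two partners. Bond orders are Wiberg bond orders in the IAO basis.

Where on the way does the top of the climb come, the transition state? The transition state is reached at 64% of the stretch of the path in which the bonds change. At that spot I look at the three drawn bonds, C4-C2, B3-O1 and C7-B3: the point at 64% of the stretch of the path in which the bonds change has an electronic energy at B3LYP-D3(BJ)/def2-SVP in the gas phase of 13.5 kcal/mol above the complex of the two partners, with 2.22 Å for C4-C2 (bond order 0.30), 1.51 Å for B3-O1 (0.74), 1.81 Å for C7-B3 (0.57). The climb comes out as a barrier of 13.5 kcal/mol at B3LYP-D3(BJ)/def2-SVP in the gas phase, in electronic energy, above the complex of the two partners. Beside it stands a barrier of 16.0 kcal/mol at ωB97M-V/def2-TZVP//B3LYP-D3(BJ)/def2-SVP in the gas phase, in electronic energy, above the complex of the two partners.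

How far have the three bonds come by then? At the transition state the three forming and breaking bonds stand, on average, at 45% of their change in bond order; under 40% counts as early and over 60% as late, so it is central; the per cent of the stretch measures something else, the place on the way. Which of the two new bonds has come further there? At the transition state, B3-O1 is further along than C4-C2. And how does B3-O1 stand against the bond that breaks, C7-B3? B3-O1 is further along than C7-B3 at the transition state.

The path runs in one stage. Anyone drawing arrows for this step wants the order next. Do the bonds change together or one after the other? Along the path C4-C2 lags behind B3-O1, and along the path B3-O1 changes before C7-B3. Along the path C7-B3 and C4-C2 change together. Per bond, B3-O1 has made half of its change by 45% of the stretch of the path in which the bonds change, C4-C2 has made half of its change by 72% of that stretch, and C7-B3 has made half of its change by 70% of that stretch.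

Move on to C7-B3, the bond that breaks, and to the new C4-C2: the point at 99% of the stretch of the path in which the bonds change has an electronic energy at B3LYP-D3(BJ)/def2-SVP in the gas phase of 15.7 kcal/mol below the complex of the two partners, with 1.58 Å for C4-C2 (bond order 0.89), 1.37 Å for B3-O1 (1.07), 2.40 Å for C7-B3 (0.08). At 99% of that stretch the path is not yet at its end: the energy there lies 16.1 kcal/mol above the minimum at the product end of the path. For the whole step the calculation finds a reaction energy of -31.8 kcal/mol at B3LYP-D3(BJ)/def2-SVP in the gas phase, in electronic energy, between the minima at the two ends of the path.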